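`COCc1ccc[c:7]([O:5][C:8](SC)=[S:1])c1`

Take the left-hand structure first, and start at the ring carbon C7. It belongs to a benzene ring, and meta to it sits a methoxymethyl group. On C7 itself stands O5, and O5 is joined to C8. That carbon carries three groups: O5, a double bond to S1, and a methylthio group. You can see, then, that C8 sits between O5 and S1.

Now the step as drawn, with the reacting atoms labelled: `COCc1ccc[c:7]([O:5][C:8](SC)=[S:1])c1>>COCc1ccc[c:7]([S:1][C:8](SC)=[O:5])c1`.

As drawn, from left to right, this step is a 1,3 shift of an aryl group from oxygen to sulfur in O-aryl thiono compounds.

Read across the arrow and compare the neighbours of each atom, as you would at the board. On the left the ring is tied to C8 through oxygen; on the right it is tied through sulfur. C7-S1 forms and C7-O5 breaks. At C8 the double bond changes partner: O5-C8 rises to a double bond, and C8-S1 drops to a single bond. On the right, then, S1 bridges the ring and C8, and O5 sits on C8 as a carbonyl oxygen. C8 keeps O5, S1 and the methylthio group on both sides of the arrow, and the methoxymethyl group stays as it was drawn. So what moves is the ring, carried by C7, from O5 to S1.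

Along the path the bonds change in one stage.

Two conventions for you to note. Unless something else is named, barriers are counted from the minimum at the reactant end of the path and given in electronic energy, in the gas phase, at B3LYP-D3(BJ)/def2-SVP. And bond orders are Wiberg bond orders in the IAO basis.

Now keep your eye on C7 and on its distances to S1 and O5. The point at 23% of the stretch of the path in which the bonds change has an electronic energy at B3LYP-D3(BJ)/def2-SVP in the gas phase of 30.6 kcal/mol above the minimum at the reactant end of the path, with 2.47 Å for C7-S1 (bond order 0.18), 1.63 Å for C7-O5 (0.75).

Next, the top of the climb. Where does the transition state lie? 48% of the stretch of the path in which the bonds change lies before the transition state. How high does it stand? The calculation gives a 41.1 kcal/mol barrier at B3LYP-D3(BJ)/def2-SVP in the gas phase, in electronic energy, above the minimum at the reactant end of the path, with a 42.1 kcal/mol barrier at ωB97M-V/def2-TZVP//B3LYP-D3(BJ)/def2-SVP in the gas phase, in electronic energy, above the minimum at the reactant end of the path beside it. And how far have the bonds at C7 gone at that transition state? At the transition state the two forming and breaking bonds stand, on average, at 53% of their change in bond order; under 40% counts as early and over 60% as late, so it is central; the per cent of the stretch measures something else, the place on the way.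

Beyond the top, go back to C7 and read its two distances again. The point at 73% of the stretch of the path in which the bonds change has an electronic energy at B3LYP-D3(BJ)/def2-SVP in the gas phase of 31.2 kcal/mol above the minimum at the reactant end of the path, with 2.16 Å for C7-S1 (bond order 0.82), 2.10 Å for C7-O5 (0.12).

From the point at 73% of that stretch the energy has 43.4 kcal/mol yet to fall to the minimum at the product end of the path. For the whole step, the computed result is a reaction energy of -12.2 kcal/mol at B3LYP-D3(BJ)/def2-SVP in the gas phase, in electronic energy, between the minima at the two ends of the path.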